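`[Ni:2](<-[C:3]1N(c2c(C)cc(C)cc2C)C=CN1c1c(C)cc(cc1C)C)([Cl:4])[CH2:6][CH2:5]c1c2c(ccn1)nc(C(NCc1c(cccc1)OC)=O)cc2`

Our organic partner is an alkyl fragment on nickel: C6 is a methylene carbon bonded to Ni2, and its neighbour C5 carries H5 and a naphthyridine ring system. That ring system bears an amide whose nitrogen holds a benzyl group with a methoxy substituent on its ring. We put the whole step on the board: `[Ni:2](<-[C:3]1N(c2c(C)cc(C)cc2C)C=CN1c1c(C)cc(cc1C)C)([Cl:4])[CH2:6][CH2:5]c1c2c(ccn1)nc(C(NCc1c(cccc1)OC)=O)cc2>>[NiH:2]<-1(<-[C:3]2N(C=CN2c2c(C)cc(C)cc2C)c2c(C)cc(cc2C)C)(<-[CH:5](=[CH2:6]1)c1c2c(nc(C(NCc3ccccc3OC)=O)cc2)ccn1)[Cl:4]`. The drawing shows a beta-hydride elimination at nickel. We take the drawing atom by atom, left side, then right side. Behind the energies and coordinates stands OrbMol v2, a neural network potential. Now we read the drawing itself. Arrows mark ligand atoms that lend electrons to the metal, and neighbouring carbons with arrows are held side-on as one unit. What sits on Ni2? The ligands on Ni2 at the start include a dimesityl imidazolylidene carbene and chloride. C3 is the carbene carbon, flanked by the ring nitrogens, each of which carries a mesityl ring, and the chloride is Cl4. Which atoms move? By the drawing, Ni2-H5 forms while C5-H5 breaks; C5 joins Ni2 as part of the bound alkene. On the right side C5 and C6 are the alkene carbons, and the naphthyridine stays on C5. This is one step of the cycle, from a complex taken as formed. Now come the questions the drawing leaves open. Is anything already touching H5 on the left side? At the start H5 and C5 are held by Ni2 in an agostic contact, which the drawing omits. What spin do we assign to the nickel complex? The complex was taken as a singlet throughout. How are the atoms around Ni2 arranged, and does anything reorganise after the hydrogen arrives? On Ni2, C6 lies opposite C3 at the start and the former H5 opposite Cl4 at the end; rearranged forms were not computed. With those answers on the board, we let the geometry speak, starting with the migrating hydrogen. In the starting form Ni2-H5 is 1.61 Å, at the top of the barrier 1.45 Å, in the final form 1.45 Å. C5-H5 is 1.23 Å in the starting form. Then we follow the carbons of the chain. Ni2-C5 is 2.11 Å in the starting form. Ni2-C6 goes from 1.89 Å in the starting form to 2.01 Å at the top of the barrier. C6-C5 runs from 1.47 Å in the starting form to 1.39 Å at the top of the barrier and to 1.36 Å in the final form. Next we check the spectators on the metal. Ni2-C3 is 1.97 Å in the starting form, 1.91 Å at the top of the barrier and 1.87 Å in the final form. At the top of the barrier Ni2-Cl4 reads 2.22 Å; it is 2.18 Å in the starting form and 2.25 Å in the final form. An angle completes the picture. The angle C3-Ni2-H5 goes from 90° in the starting form to 85° at the top of the barrier and to 76° in the final form. We turn back to the hydrogen for a last look. No length is given for C5-H5 in the transition state, where the method is less sure. Now for the energy side of the board: how steep is the climb, and where does the step end? OrbMol v2 was fitted to ωB97M-V/def2-TZVPD; a small network trained at that level on similar steps corrected the electronic energies. We mark our reference on the board. Energies are gas-phase electronic energy, measured from the first minimum. The walk from the starting form meets a 2.9 kcal/mol barrier. The barrier is that of one initial conformer. Where does the final form sit against the starting form? The end minus the start is 0.8 kcal/mol, too little to call one the lower. How much weight can these figures carry? In one direction, forward or back, the barrier is near the method's error. What is missing from our ladder? The electronic energies contain no zero-point energy, while a hydrogen moves in this step.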